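The question is how the step `C[N:7]=[C:6]=Nc1cccc(C(F)(F)F)c1.C[C:9](=[O:3])[OH:4]>>C[NH:7]/[C:6](=N/c1cccc(C(F)(F)F)c1)[O:3][C:9](C)=[O:4]` runs, bond by bond, and how high its barrier is.

In the drawn structures, C6 is a carbon with two double bonds, one to each of two nitrogens. N7 carries a methyl group, and the other nitrogen carries a phenyl ring with a trifluoromethyl group at the meta position. In the acid, C9 carries a methyl group, the carbonyl oxygen O3 and the hydroxyl oxygen O4, and O4 bears H4. Partner A is `C[N:7]=[C:6]=Nc1cccc(C(F)(F)F)c1`, which bears C6 and N7, and partner B is `C[C:9](=[O:3])[OH:4]`, which bears H4, O3, O4 and C9. As drawn, from left to right, this step is an addition of a carboxylic acid to a carbodiimide over a ring of six, giving the O-acylisourea.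

Comparing the two sides, N7-H4 and C6-O3 form, while O4-H4 breaks. N7-C6 drops to a single bond, as does O3-C9, and C9-O4 rises to a double bond. What is open is how far each of these changes has gone at the saddle point, and how the transfer of H4 stands against the closing of C6-O3.

The optimised transition state has N7-H4 at 1.25 Å and C6-O3 at 2.03 Å and O4-H4 at 1.23 Å at the transition state. The path's ends give the scale. The acid starts with O4-H4 measuring 0.99 Å at the reactant end of the path. The adduct finishes with N7-H4 measuring 1.02 Å at the product end of the path and C6-O3 measuring 1.40 Å.

How far has each bond come? The bond orders are of Wiberg's kind, in the IAO basis and the charges are IAO charges, at B3LYP-D3(BJ)/def2-SVP. N7-H4 has made 51% of its change in bond order at the transition state, and O4-H4 has made 50% of its change in bond order. At the transition state, N7-H4 and O4-H4 are about equally far along, and along the path N7-H4 and O4-H4 change together. And the bond from C6 to the carbonyl oxygen? C6-O3 has made 28% of its change in bond order at the transition state, and at the transition state, C6-O3 is less advanced than O4-H4. Over the whole change, the three forming and breaking bonds have made 43% of their change in bond order on average at the transition state, with a synchronicity of 0.83 at the transition state.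

Where does this structure lie between reactant and product, and how many stages does the path have? This is a central transition state, and the path has a single stage.

Which partner gives electrons? At the saddle point, partner A has given up 0.11 e of charge at the transition state, and partner B has taken up 0.11 e of charge at the transition state. In the separate molecules, the gap from the HOMO of partner A to the LUMO of partner B at B3LYP-D3(BJ)/def2-SVP, 6.6 eV, and the gap from the HOMO of partner B to the LUMO of partner A at B3LYP-D3(BJ)/def2-SVP, 6.5 eV, are about the same.

Now the energies. Energies are given in electronic energy with zero-point energy at ωB97M-V/def2-TZVP//B3LYP-D3(BJ)/def2-SVP in the gas phase and a barrier is counted from the complex of the two partners, unless something else is named. How high is the climb? The calculation gives a 15.7 kcal/mol barrier at ωB97M-V/def2-TZVP//B3LYP-D3(BJ)/def2-SVP in the gas phase, in electronic energy with zero-point energy, above the complex of the two partners. Where does the step end? It comes to a -9.5 kcal/mol reaction energy at ωB97M-V/def2-TZVP//B3LYP-D3(BJ)/def2-SVP in the gas phase, in electronic energy with zero-point energy, between the minima at the two ends of the path.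

What does it cost to bend each partner into shape? The electronic distortion energy of partner B at B3LYP-D3(BJ)/def2-SVP in the gas phase, 26.9 kcal/mol, is larger than that of partner A, 19.8 kcal/mol. Set against the attraction of the two bent partners, the 19.8 kcal/mol of electronic energy to distort partner A, the 26.9 kcal/mol of electronic energy to distort partner B and the electronic interaction energy of -44.7 kcal/mol between them add up to the barrier of 2.0 kcal/mol in electronic energy above the separated molecules at B3LYP-D3(BJ)/def2-SVP in the gas phase.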